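`C1CC1[N+:7](=[CH2:3])[O-:9].c1coc(C[C:1]#[CH:2])n1`

Both reactions start from the same nitrone, `C1CC1[N+:7](=[CH2:3])[O-:9]`, which carries a cyclopropyl group on N7, a bare methylene end at C3 and the oxygen O9 on nitrogen. Its partner is a terminal alkyne whose internal carbon C1 bears a methylene, and the group on that methylene is the one change: an oxazol-2-yl ring in `c1coc(C[C:1]#[CH:2])n1`, a trifluoromethyl group in `FC(F)(F)C[C:1]#[CH:2]`. A single methylene separates the changed group from C1, and the group itself touches no reacting atom. The reaction as drawn for the oxazol-2-yl member is `C1CC1[N+:7](=[CH2:3])[O-:9].c1coc(C[C:1]#[CH:2])n1>>c1coc(C[C:1]2=[CH:2][O:9][N:7](C3CC3)[CH2:3]2)n1`. C3-C1 forms, O9-C2 forms, C1-C2 drops from a triple to a double bond and C3-N7 drops to a single bond, and C1, C2, O9, N7 and C3 close a ring of five atoms.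

The forecaster pictured the nitrone as electron-rich and reasoned that an electron-poor alkyne would suit it best. The barrier should drop as the group drains density from the triple bond. The trifluoromethyl group was thought to pull strongly even across the methylene, and the oxazol-2-yl group was thought to pull much more mildly. The forecaster reasoned that the spacer would weaken the effect on the gap between the two barriers. The forecaster concluded that the trifluoromethyl member would have the lower barrier.

Unless something else is named, an energy here is an electronic energy at ωB97M-V/def2-TZVP on geometries from B3LYP-D3(BJ)/def2-SVP in the gas phase and a barrier is counted from the separated molecules. The blind forecast that the trifluoromethyl member would have the lower barrier does not hold: the barrier in electronic energy above the separated molecules at ωB97M-V/def2-TZVP//B3LYP-D3(BJ)/def2-SVP in the gas phase for the trifluoromethyl member, 13.7 kcal/mol, is higher than that for the oxazol-2-yl member, 12.6 kcal/mol. Now the gap: the blind forecast of 1.2 kcal/mol for the gap by which the trifluoromethyl member would lie below the other, both barriers taken in electronic energy above the separated molecules at ωB97M-V/def2-TZVP//B3LYP-D3(BJ)/def2-SVP in the gas phase, came out 2.3 kcal/mol too large. In the calculation, the barrier in electronic energy above the separated molecules at ωB97M-V/def2-TZVP//B3LYP-D3(BJ)/def2-SVP in the gas phase of the oxazol-2-yl member lies 1.1 kcal/mol below that of the trifluoromethyl member.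

Charges are IAO charges and bond orders are Wiberg bond orders in the IAO basis, at B3LYP-D3(BJ)/def2-SVP. Next come the two forming bonds C3-C1 and O9-C2 and the four atoms that carry them. The two members are about the same in the mean share of their change in bond order that the two forming bonds have made, the charge on C3, the charge on O9, the charge on C1, the charge on C2 and the synchronicity, all at the transition state. For the position of the saddle point along the path, the transition state is early in both members.

The step ends in the products `C1=C(Cc2ncco2)CN(C2CC2)O1` and `FC(F)(F)CC1=CON(C2CC2)C1`. For these ends of the path, the reaction energy in electronic energy between the separate, relaxed molecules of the two sides at ωB97M-V/def2-TZVP//B3LYP-D3(BJ)/def2-SVP in the gas phase for the trifluoromethyl member, -51.9 kcal/mol, and that for the oxazol-2-yl member, -51.5 kcal/mol, are about the same. The final comparison returns to the barriers: the barrier in electronic energy above the separated molecules at B3LYP-D3(BJ)/def2-SVP in the gas phase for the trifluoromethyl member, 8.0 kcal/mol, and that for the oxazol-2-yl member, 7.1 kcal/mol, are about the same.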